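Question: for the displacement `[SH-:7].C[CH:4](C)[F:6]>>C[CH:4](C)[SH:7].[F-:6]`, how high is the barrier, how long are the two changing bonds at the saddle point, and where along the way does that saddle point lie?

The forecaster could see the drawn structures, the two bonds that change, the method and the medium. No energy, length or bond order from the calculation was available to it. As drawn, an anion with a sulfur atom meets a fluoride whose carbon C4 carries two methyl groups and one hydrogen. S7-C4 forms and C4-F6 breaks, and the negative charge ends on the fluorine. For naming, partner A is `[SH-:7]`, which bears S7, and partner B is `C[CH:4](C)[F:6]`, which bears C4 and F6.

The forecaster reasoned that fluoride leaves poorly because its bond to carbon is strong and compact. It thought that this bond would have to stretch a good way before the carbon could bind the incoming sulfur. The forecaster argued that sulfur is a soft and polarizable nucleophile, which should help bond making. It expected the two methyl groups on the carbon to make the approach from the back harder than at a primary carbon. The forecaster assumed that a polar medium would stabilise the small anion before the encounter, so the climb from the free species should be high. For the geometry, it expected the departing fluorine to stand at a clearly stretched distance. The forecaster pictured the sulfur still distant from the carbon, since a large atom should have a long bond even when it is complete. In the forecaster's view, a poor leaving group on a secondary carbon should push the saddle point toward the product side, and so it guessed a late transition state.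

Now to the calculation, beginning with geometry. The bond to fluorine starts from a C4-F6 distance of 1.43 Å at the reactant end of the path, and the bond to sulfur ends at an S7-C4 distance of 1.86 Å at the product end of the path. Between these ends, the path runs in one stage, and the saddle point carries a single imaginary frequency of 449i cm-1. The optimised saddle point has an S7-C4 distance of 2.62 Å at the transition state. On this contact, the forecast of 2.45 Å for S7-C4 came out 0.17 Å too short. The other changing bond shows a C4-F6 distance of 2.05 Å. The forecast of 1.95 Å for C4-F6 came out 0.10 Å too short, which counts as a hit.

How far has each bond come at that geometry? A convention is needed here: the bond orders are of Wiberg's kind, in the IAO basis and the charges are IAO charges, at B3LYP-D3(BJ)/ma-def2-SVP (with p functions on hydrogen). The incoming side shows an S7-C4 bond order of 0.39 at the transition state, and the outgoing side a C4-F6 bond order of 0.29. Expressed as progress, S7-C4 has made 40% of its change in bond order, while C4-F6 has made 66% of its change in bond order. Over both bonds, the two forming and breaking bonds have made 53% of their change in bond order on average. As to the place of the saddle point, the blind forecast that the transition state would be late does not hold: this is a central transition state.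

The charges belong to the same question. Sulfur goes from -1.05 e on S7 at the reactant end of the path to -0.76 e on S7 at the transition state. Fluorine goes from -0.40 e on F6 at the reactant end of the path to -0.77 e on F6 at the transition state. Between the two molecules, partner A has given up 0.31 e of charge at the transition state.

The height of the climb remains. Its convention comes beforehand: energies are given in electronic energy at ωB97M-V/def2-TZVP//B3LYP-D3(BJ)/ma-def2-SVP (with p functions on hydrogen) in a conductor-like polarizable continuum model of acetonitrile, unless something else is named, and a barrier is counted from the separated molecules; the geometries were optimised in that medium too. A split of the climb at the geometry level tells where the cost lies: the 0.0 kcal/mol of electronic energy to distort partner A, the 36.2 kcal/mol of electronic energy to distort partner B and the electronic interaction energy of -8.5 kcal/mol between them add up to the barrier of 27.7 kcal/mol in electronic energy above the separated molecules at B3LYP-D3(BJ)/ma-def2-SVP (with p functions on hydrogen) in a conductor-like polarizable continuum model of acetonitrile. The medium also enters: going from the gas phase to a conductor-like polarizable continuum model of acetonitrile at B3LYP-D3(BJ)/ma-def2-SVP (with p functions on hydrogen), both on the geometries optimised in a conductor-like polarizable continuum model of acetonitrile, in electronic energy, raises the barrier, counted from the separated molecules, by 11.9 kcal/mol. The two sides of the equation are separated by a 4.2 kcal/mol reaction energy in electronic energy between the separate, relaxed molecules of the two sides at ωB97M-V/def2-TZVP//B3LYP-D3(BJ)/ma-def2-SVP (with p functions on hydrogen) in a conductor-like polarizable continuum model of acetonitrile. Two further functionals on the same structures give a 36.0 kcal/mol barrier in electronic energy above the separated molecules at M06-2X/def2-TZVP//B3LYP-D3(BJ)/ma-def2-SVP (with p functions on hydrogen) in a conductor-like polarizable continuum model of acetonitrile and a 35.2 kcal/mol barrier in electronic energy above the separated molecules at ωB97X-D/def2-TZVP//B3LYP-D3(BJ)/ma-def2-SVP (with p functions on hydrogen) in a conductor-like polarizable continuum model of acetonitrile. The answer to the opening question is a 33.4 kcal/mol barrier in electronic energy above the separated molecules at ωB97M-V/def2-TZVP//B3LYP-D3(BJ)/ma-def2-SVP (with p functions on hydrogen) in a conductor-like polarizable continuum model of acetonitrile. Concerning that height, the blind forecast of 30.0 kcal/mol for the barrier in electronic energy above the separated molecules at ωB97M-V/def2-TZVP//B3LYP-D3(BJ)/ma-def2-SVP (with p functions on hydrogen) in a conductor-like polarizable continuum model of acetonitrile came out 3.4 kcal/mol too low.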